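Start with what sits on the atoms that will react. The six-membered ring of `CC[c:1]1nc[cH:2][n:4][n:7]1` holds three nitrogens. C1 carries an ethyl group and is bonded to N7; C2 carries a hydrogen and is bonded to N4; N4 and N7 are neighbours. The partner, `CC(C)(C=O)[C:8]#[CH:9]`, is an alkyne: C9 carries a hydrogen, and C8 carries a carbon with two methyl groups and an aldehyde group.

The change as drawn is `CC[c:1]1nc[cH:2][n:4][n:7]1.CC(C)(C=O)[C:8]#[CH:9]>>CC[c:1]1nc[cH:2][c:8](C(C)(C)C=O)[cH:9]1.[N:4]#[N:7]`. C1-C9 and C2-C8 form, and C1-N7 and N4-C2 break. The carbon with the ethyl group ends up joined to the alkyne end that carries the hydrogen, and N4 and N7 leave as dinitrogen. As drawn, from left to right, this step is a Diels-Alder reaction of a triazine or pyridazine with an alkyne in which dinitrogen leaves in the same kinetic step. From the saddle point the path followed at this level leads down to the aromatic ring and dinitrogen and passes the bicyclic adduct's geometry without stopping at a minimum.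

What I want from a step like this is the height of its barrier. What does that height come to, and how far does the number differ from level to level? The saddle point and the minima on both sides were optimised at B3LYP-D3(BJ)/def2-SVP, and every other level is a single point on those geometries. Here the level is B3LYP-D3(BJ)/def2-SVP in the gas phase, energies are told in electronic energy and a barrier is measured from the separated molecules, save where something else is named.

Which way does the barrier shift at each other level, and by how much? Take them one by one, starting with the two whose names begin like the name of the geometry's own level. In electronic energy in the gas phase, the change from B3LYP-D3(BJ)/def2-SVP to B3LYP/6-31G(d)//B3LYP-D3(BJ)/def2-SVP raises the barrier, counted from the separated molecules, by 9.7 kcal/mol. The second of those keeps the functional of the geometry and changes the basis set alone. In electronic energy in the gas phase, the change from B3LYP-D3(BJ)/def2-SVP to B3LYP-D3(BJ)/def2-TZVP//B3LYP-D3(BJ)/def2-SVP raises the barrier, counted from the separated molecules, by 3.7 kcal/mol. Next comes another functional on the basis set of the geometry. In electronic energy in the gas phase, the change from B3LYP-D3(BJ)/def2-SVP to PBE0-D3(BJ)/def2-SVP//B3LYP-D3(BJ)/def2-SVP lowers the barrier, counted from the separated molecules, by 2.9 kcal/mol. Then one further functional appears, on two basis sets. In electronic energy in the gas phase, the change from B3LYP-D3(BJ)/def2-SVP to ωB97X-D/6-311+G(d,p)//B3LYP-D3(BJ)/def2-SVP raises the barrier, counted from the separated molecules, by 4.9 kcal/mol. The second basis set gives the last shift. In electronic energy in the gas phase, the change from B3LYP-D3(BJ)/def2-SVP to ωB97X-D/def2-TZVP//B3LYP-D3(BJ)/def2-SVP raises the barrier, counted from the separated molecules, by 6.5 kcal/mol.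

What, then, are the barriers themselves? With the saddle point and the minima on both sides kept as optimised at B3LYP-D3(BJ)/def2-SVP, the barrier in electronic energy above the separated molecules in the gas phase comes to 19.0 kcal/mol at B3LYP-D3(BJ)/def2-SVP, 28.7 kcal/mol at B3LYP/6-31G(d), 22.7 kcal/mol at B3LYP-D3(BJ)/def2-TZVP, 16.1 kcal/mol at PBE0-D3(BJ)/def2-SVP, 23.9 kcal/mol at ωB97X-D/6-311+G(d,p) and 25.5 kcal/mol at ωB97X-D/def2-TZVP.

Now the energy balance of the whole change, from the two starting molecules to the aromatic ring and dinitrogen. The first figure is a reaction energy that comes to -97.5 kcal/mol in electronic energy between the separate, relaxed molecules of the two sides at B3LYP-D3(BJ)/def2-SVP in the gas phase. Next come a reaction energy that comes to -92.8 kcal/mol in electronic energy between the separate, relaxed molecules of the two sides at B3LYP/6-31G(d)//B3LYP-D3(BJ)/def2-SVP in the gas phase and a reaction energy that comes to -96.3 kcal/mol in electronic energy between the separate, relaxed molecules of the two sides at B3LYP-D3(BJ)/def2-TZVP//B3LYP-D3(BJ)/def2-SVP in the gas phase. The list runs on to a reaction energy that comes to -99.1 kcal/mol in electronic energy between the separate, relaxed molecules of the two sides at PBE0-D3(BJ)/def2-SVP//B3LYP-D3(BJ)/def2-SVP in the gas phase. It closes with a reaction energy that comes to -98.6 kcal/mol in electronic energy between the separate, relaxed molecules of the two sides at ωB97X-D/6-311+G(d,p)//B3LYP-D3(BJ)/def2-SVP in the gas phase and a reaction energy that comes to -98.8 kcal/mol in electronic energy between the separate, relaxed molecules of the two sides at ωB97X-D/def2-TZVP//B3LYP-D3(BJ)/def2-SVP in the gas phase.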